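`O=c1o[cH:6][cH:9][cH:5][c:3]1F.CO[C:7]#[C:8]C>>CO[C:7]1=[C:8](C)[C@:3]2(F)C(=O)O[C@H:6]1[CH:9]=[CH:5]2`

`O=c1o[cH:6][cH:9][cH:5][c:3]1C(F)(F)F.CO[C:7]#[C:8]C>>CO[C:7]1=[C:8](C)[C@:3]2(C(F)(F)F)C(=O)O[C@H:6]1[CH:9]=[CH:5]2`

Taken from left to right as drawn, the one reaction is a Diels-Alder reaction of a 2-pyrone with an alkyne and so is the other.

The single change between the two structures is the group on C3: a fluorine atom in the fluoro member, a trifluoromethyl group in the trifluoromethyl member. The left-hand side of each reaction holds two molecules. One is a pyrone, a six-membered ring containing a carbonyl carbon and a ring oxygen. The other is an alkyne whose C7 carries a methoxy group and whose C8 carries a methyl group. The right-hand side holds one molecule, a bicyclic lactone with C3 and C6 as bridgeheads; these two atoms are joined through C5 and C9, through C8 and C7, and through the carbonyl carbon and the ring oxygen. Two bonds form, C3-C8 and C6-C7, and they join the two molecules of the left-hand side. No bond between two atoms is gone. Among atoms that stay bonded, the triple bond C8-C7 is a double bond on the right-hand side, C5-C9 rises to a double bond, and C3-C5 and C9-C6 drop to single bonds. The changed group stands on C3 on both sides, an atom whose bonds change: C3 is one end of the new bond C3-C8. On the left-hand side C3 is a ring carbon next to the carbonyl carbon; on the right-hand side it is a bridgehead bonded to the changed group, C8, C5 and the carbonyl carbon.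

One definition serves both members: right-hand side less left-hand side, taken between the separate, relaxed molecules of the two sides; two reaction energies within 1.0 kcal/mol of each other are too close to call; otherwise the more negative one is named as the lower; neither the kind of energy nor the level changes: each number is an electronic reaction energy at B3LYP-D3(BJ)/def2-SVP; reactants and products keep their gas-phase structures, and the solvent model is applied to these in a single-point calculation. In the gas phase the reaction energy of the fluoro member is -43.7 kcal/mol and that of the trifluoromethyl member -42.4 kcal/mol; the two differ by 1.3 kcal/mol, with the fluoro member the lower. The fluoro member has a reaction energy of -42.0 kcal/mol in a conductor-like polarizable continuum model of acetonitrile, the trifluoromethyl member one of -39.5 kcal/mol: the fluoro member is lower in reaction energy by 2.5 kcal/mol. Run the trifluoromethyl member's reaction forwards and the fluoro member's backwards, on paper: the energy of that exchange is the trifluoromethyl member's reaction energy less the fluoro member's. The fluoro member's reaction energy shifts by +1.7 kcal/mol between the gas phase and the conductor-like model of acetonitrile; the trifluoromethyl member's shifts by +2.9 kcal/mol; the difference reads +1.3 kcal/mol in the gas phase and +2.5 kcal/mol in the conductor-like model of acetonitrile and so changes by 1.2 kcal/mol. For 533 pairs from 315 reactions of the class, one reaction energy shifts by 2.0 kcal/mol and a pair's difference by 0.5 kcal/mol (median sizes); in eight pairs out of ten the difference changes by 0.9 kcal/mol at most; a lower member can be named in the gas phase in 414 pairs: in the conductor-like model of acetonitrile the same member is lower in 383, the other in none, and the call is too close in 31; this pair is part of that count. If the pair is a new one of this class, no correction is applied: the difference in the gas phase is taken over in the conductor-like model of acetonitrile, and eight times out of ten that misses by 0.9 kcal/mol or less; of the 414 ranked pairs the ranking survives in 383; single reaction energies are shifted at least twice as much, 2.0 kcal/mol against 0.5 kcal/mol in the median; the 0.9 kcal/mol reflects how the differences scatter, not how accurate the continuum model is. The rule, applied to this pair, misses by 1.2 kcal/mol, outside the 0.9 kcal/mol allowed; the ranking is the same both times: the fluoro member lies lower in the gas phase and in the conductor-like model of acetonitrile.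

How often such an estimate holds was counted on some computed cases of the class; for further cases it may hold less often.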